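The question is how high the barrier of the step below stands, and how far that number differs from level to level on one set of geometries.

The reacting atoms carry their labels in `C[S@@:8](=O)CC#N.C[C:4](=[O:5])[O:9][OH:1]>>C[S@@:8](=O)(CC#N)=[O:1].C[C:4]([OH:5])=[O:9]`. On the left, the sulfur S8 carries a methyl group, an oxygen and a methylene group that bears the cyano group. In the second molecule, `C[C:4](=[O:5])[O:9][OH:1]`, O1 carries H1 and is bonded to O9; O9 is bonded to C4, and C4 carries O5 as a carbonyl oxygen and a methyl group. On the right, S8 carries O1 as a second oxygen, while C4 carries O5 with the former H1 on it and O9 as the carbonyl oxygen. Two bonds form, S8-O1 and H1-O5, and two break, O1-H1 and O1-O9. C4-O5 drops to a single bond and O9-C4 rises to a double bond. As drawn, from left to right, this step is an oxidation of a sulfoxide to a sulfone by a peracid.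

The drawing leaves the energies open. How high does the saddle point of this step stand above the two separate molecules, and how much energy lies between the two sides? What does each further level give for these same structures?

The saddle point and the minima on both sides were optimised at B3LYP-D3(BJ)/def2-SVP, and every other level here is a single point on those geometries. What follows is electronic energy at B3LYP-D3(BJ)/def2-SVP in the gas phase wherever nothing else is named, with each barrier counted from the separated molecules. For the barrier itself the calculation gives a 9.4 kcal/mol barrier in electronic energy above the separated molecules at B3LYP-D3(BJ)/def2-SVP in the gas phase. Between the two sides it finds a -50.8 kcal/mol reaction energy in electronic energy between the separate, relaxed molecules of the two sides at B3LYP-D3(BJ)/def2-SVP in the gas phase.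

Take the basis set next, with the functional kept. The single point on the saddle point yields a 9.4 kcal/mol barrier in electronic energy above the separated molecules at B3LYP-D3(BJ)/def2-TZVP//B3LYP-D3(BJ)/def2-SVP in the gas phase. The two sides come to a -66.4 kcal/mol reaction energy in electronic energy between the separate, relaxed molecules of the two sides at B3LYP-D3(BJ)/def2-TZVP//B3LYP-D3(BJ)/def2-SVP in the gas phase. Set against B3LYP-D3(BJ)/def2-SVP, B3LYP-D3(BJ)/def2-TZVP//B3LYP-D3(BJ)/def2-SVP moves the barrier, counted from the separated molecules, by 0.0 kcal/mol, which counts as about the same, both in electronic energy in the gas phase.

Now the functional changes, and that basis set stays. What does the saddle point cost with the second functional? The step then has a 12.4 kcal/mol barrier in electronic energy above the separated molecules at PBE0-D3(BJ)/def2-TZVP//B3LYP-D3(BJ)/def2-SVP in the gas phase. Its two sides come to a -69.4 kcal/mol reaction energy in electronic energy between the separate, relaxed molecules of the two sides at PBE0-D3(BJ)/def2-TZVP//B3LYP-D3(BJ)/def2-SVP in the gas phase. Set against B3LYP-D3(BJ)/def2-SVP, PBE0-D3(BJ)/def2-TZVP//B3LYP-D3(BJ)/def2-SVP raises the barrier, counted from the separated molecules, by 3.0 kcal/mol, both in electronic energy in the gas phase.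

The third functional remains, on the same structures and in the same basis set. Here the calculation has a 20.0 kcal/mol barrier in electronic energy above the separated molecules at ωB97X-D/def2-TZVP//B3LYP-D3(BJ)/def2-SVP in the gas phase. For the two sides it has a -69.9 kcal/mol reaction energy in electronic energy between the separate, relaxed molecules of the two sides at ωB97X-D/def2-TZVP//B3LYP-D3(BJ)/def2-SVP in the gas phase. Set against B3LYP-D3(BJ)/def2-SVP, ωB97X-D/def2-TZVP//B3LYP-D3(BJ)/def2-SVP raises the barrier, counted from the separated molecules, by 10.6 kcal/mol, both in electronic energy in the gas phase.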